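The bonds to make and the bonds to break, by their atom labels, come from this scheme: `[CH:7]#[N+:4][NH-:5].COC[C:3]#[CH:8]>>COC[c:3]1[cH:7][n:4][nH:5][cH:8]1`. As drawn, from left to right, this step is a 1,3-dipolar cycloaddition of a nitrile imine to an alkyne. Two bonds have to be made, C7-C3 and N5-C8, and no bond has to be broken outright. The molecule that brings the three-atom chain is `[CH:7]#[N+:4][NH-:5]`. In it, C7 carries one hydrogen and is joined by a triple bond to N4; N4 carries the formal plus charge; and N5, joined to N4 by a single bond, carries the formal minus charge and one hydrogen. Nothing else is attached to that chain. The other molecule is `COC[C:3]#[CH:8]`, an alkyne with its triple bond between C3 and C8. C8 is the terminal carbon and bears one hydrogen. C3 is the inner carbon and bears the methoxymethyl group, a methylene linked through oxygen to a methyl group. That group takes no part in the bond changes. The drawing pairs the carbon end of the chain, C7, with the substituted alkyne carbon, C3, and the nitrogen end, N5, with the terminal carbon, C8. The product, `COC[c:3]1[cH:7][n:4][nH:5][cH:8]1`, is a pyrazole: a new five-membered ring of C3, C7, N4, N5 and C8, with no formal charges left. C7-N4 and C3-C8, each drawn as a triple bond in the reactants, are now bonds of that ring. C3 bears the methoxymethyl group, C7, C8 and N5 bear one hydrogen each, and N4 bears none. Electronic energies in the gas phase, barriers from the separated molecules; both levels on geometries from B3LYP-D3(BJ)/def2-SVP. This step's barrier reads 5.4 kcal/mol at B3LYP-D3(BJ)/def2-SVP and 7.4 kcal/mol at B3LYP-D3(BJ)/def2-TZVP, a move by +2.0 kcal/mol. In its class, 103 steps computed alike, the same change comes to +2.5 kcal/mol in the median and to between +2.0 kcal/mol and +3.6 kcal/mol in eight of ten: this step lies at the lower edge of that span. For a next step of this class computed alike: add the class's median to the barrier at B3LYP-D3(BJ)/def2-SVP and allow for 1.1 kcal/mol: so near the sum came to the barrier at B3LYP-D3(BJ)/def2-TZVP in eight of ten or more of these steps. For this step the sum is 7.9 kcal/mol and the barrier at B3LYP-D3(BJ)/def2-TZVP 7.4 kcal/mol: 0.5 kcal/mol apart, within the allowance.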